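As drawn in `Cc1ccc([N:4]=[N+:7]=[N-:1])cc1.C/[CH:9]=[CH:3]/C=O>>Cc1ccc([N:4]2[N:7]=[N:1][C@@H:9](C)[C@@H:3]2C=O)cc1`, a para-methylphenyl ring sits on N4 of the azide, while on the alkene an aldehyde group sits on C3 and a methyl group on C9. As drawn, from left to right, this step is a 1,3-dipolar cycloaddition of an azide to an alkene. The azide is a chain of three nitrogens, N4, N7 and N1, joined by two double bonds as drawn. N7 carries a formal positive charge and N1 a formal negative charge. N4 is the one nitrogen bonded to carbon, and that carbon belongs to a benzene ring whose opposite position bears a methyl group. The alkene is a chain of four carbons: the methyl carbon, C9, C3 and the aldehyde carbon. Its double bond C3-C9 is drawn trans, and each of its two carbons bears one hydrogen. The aldehyde group is attached directly to C3, and its carbon-oxygen double bond stands unchanged on both sides of the arrow. Two bonds form, N4-C3 and N1-C9. The nitrogen bearing the para-methylphenyl ring thereby joins the carbon bearing the aldehyde group, and the end nitrogen joins the carbon bearing the methyl group. N4-N7 drops to a single bond, and C3-C9 drops to a single bond. N7-N1 is drawn as a double bond on each side of the arrow. At the saddle point, N4, N7, N1, C9 and C3 form a ring of five atoms, and the aldehyde's carbonyl group lies s-trans to the reacting double bond C3-C9. New in the product is a five-membered ring of three nitrogens and two carbons, free of formal charges. In it N4 bears the para-methylphenyl ring, C3 bears the aldehyde group and one hydrogen, and C9 bears the methyl group and one hydrogen, with C3 and C9 each drawn as a stereocentre. Counted from the separated molecules; in this class two molecules meet at the saddle point; all at B3LYP-D3(BJ)/def2-SVP in the gas phase, the geometries and harmonic frequencies too. Zero-point energy is what a molecule's vibrations keep at absolute zero; a barrier takes in its change from starting point to saddle point. In electronic energy 13.0 kcal/mol, with zero-point energy 14.1 kcal/mol: this reaction's correction comes to +1.1 kcal/mol. Four in five of 470 counted reactions of the class show a correction from +0.9 kcal/mol to +1.4 kcal/mol, median +1.1 kcal/mol. For a further reaction of the class: its electronic barrier plus 1.1 kcal/mol, margin 0.3 kcal/mol: enough in at least four of five counted reactions. 13.0 kcal/mol plus 1.1 kcal/mol makes 14.1 kcal/mol; computed: 14.1 kcal/mol; the gap, 0.0 kcal/mol, lies inside the margin.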